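Can you take me through how these two molecules end up as one ring?

Gladly. Start at the reactant end of the path, where each molecule still has the bonds drawn for it: `Br[C:4]#[N+:7][O-:2].CO[C:6](C)=[CH2:3]>>CO[C@:6]1(C)[O:2][N:7]=[C:4](Br)[CH2:3]1`. One partner is `[O-:2][N+:7]#[C:4]Br`. Its chain runs from the bromine through C4 to N7 and on to O2: C4 is joined to N7 by a triple bond, N7 carries the positive formal charge and O2 the negative one. The other partner is `[CH2:3]=[C:6](C)OC`. There C3 is a methylene end, joined by a double bond to C6, and C6 also bears a methyl group and a methoxy group.

The step drawn here, read from left to right, is a 1,3-dipolar cycloaddition of a nitrile oxide to an alkene.

Read the two sides against each other and the drawing tells you what must happen. Two bonds form, C4-C3 and O2-C6. C3-C6 drops to a single bond, and C4-N7 is drawn as a double bond on the right. O2 stays bonded to N7, so the chain of C4, N7 and O2 is closed by the two alkene carbons into a ring of five atoms: O2, N7, C4, C3 and C6. The bromine stays on C4, and the methyl and methoxy groups stay on C6, which now carries O2 as well.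

Now for the path, with one convention: charges are IAO charges and bond orders are Wiberg bond orders in the IAO basis. Where does the transition state lie? The transition state comes at 18% of the stretch of the path in which the bonds change. Judged by how far the bond changes have come at the transition state, 18% on average (under 40% early, over 60% late), the transition state is early; the per cent of the stretch says where it lies on the way, which is another measure.

Heights need a reference: what follows is electronic energy at B3LYP-D3(BJ)/def2-SVP in the gas phase, with each barrier counted from the complex of the two partners, wherever nothing else is named. How high does the transition state stand? The calculation gives an 8.9 kcal/mol barrier above the complex of the two partners, in electronic energy at B3LYP-D3(BJ)/def2-SVP in the gas phase. Right beside it stands a 12.7 kcal/mol barrier above the complex of the two partners, in electronic energy at ωB97M-V/def2-TZVP//B3LYP-D3(BJ)/def2-SVP in the gas phase.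

Do C4-C3 and O2-C6 change together or one after the other? Along the path C4-C3 changes before O2-C6. Put as positions, C4-C3 reaches half of its change at 32% of the stretch of the path in which the bonds change, and O2-C6 reaches half of its change at 64% of that stretch. Along the path the bonds change in one stage.

Keep your eye on the pairs C4 and C3, O2 and C6: the point at 26% of the stretch of the path in which the bonds change has an electronic energy at B3LYP-D3(BJ)/def2-SVP in the gas phase of 8.0 kcal/mol above the complex of the two partners, with 2.13 Å for C4-C3 (bond order 0.38), 2.70 Å for O2-C6 (0.15). C6 keeps its methyl and methoxy groups throughout, and the pair O2 and C6 stays the one to watch: the point at 75% of that stretch has an energy of -26.8 kcal/mol, with 1.55 Å for C4-C3 (bond order 0.95), 2.04 Å for O2-C6 (0.53). The point at 75% of that stretch is not the path's end: its energy stands 23.1 kcal/mol above the minimum at the product end of the path. The step as drawn has a reaction energy that comes to -49.9 kcal/mol between the minima at the two ends of the path, in electronic energy at B3LYP-D3(BJ)/def2-SVP in the gas phase. On the same geometries the more reliable ωB97M-V/def2-TZVP gives this step a reaction energy of -59.9 kcal/mol.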